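At the reactant end of the path, before any bond has started to change, the molecule is a cyclopentadiene that carries a methyl group and a silyl group on neighbouring ring carbons. The step as drawn, with its reacting atoms labelled, is `C[C:6]1=[CH:7][CH:2]=[CH:9][C@@H:1]1[SiH3:3]>>C[C@@:6]1([SiH3:3])[CH:7]=[CH:2][CH:9]=[CH:1]1`. As drawn, from left to right, this step is a [1,5]-sigmatropic shift of a silyl group around a cyclopentadiene ring.

The reactant can be read round its five-membered ring. C1 is the saturated ring carbon: it bears one hydrogen and the silyl group, whose silicon is Si3, and its ring neighbours are C6 and C9. C6 bears the methyl group and is joined by a double bond to C7. C7 is joined by a single bond to C2, and C2 is joined by a double bond to C9. Each of C7, C2 and C9 bears one hydrogen. The two ring double bonds are therefore C6-C7 and C2-C9, with the single bond C7-C2 between them.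

The product has the same ring of five carbons with its bonds arranged differently. C6 is now the saturated ring carbon, and it bears both the methyl group and the silyl group, with no hydrogen on it. C1 has given up silicon and keeps its hydrogen. The two ring double bonds of the product are C1-C9 and C7-C2.

One bond to silicon forms and one breaks: Si3-C6 forms and Si3-C1 breaks. In the same step, C1-C9 rises to a double bond and C7-C2 rises to a double bond, while C6-C7 drops to a single bond and C2-C9 drops to a single bond. The ring bond between the two carbons that exchange silicon is drawn single on both sides of the arrow, so silicon travels between directly bonded neighbours.

The reacting atoms bear little variety of groups. Si3 carries three hydrogens and nothing else besides its bond to the ring. The carbon it leaves, C1, bears hydrogen as its one other substituent. The carbon it reaches, C6, bears the methyl group, which stays there from end to end. The ring neighbours C7 and C9 bear hydrogen alone.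

A bond's progress is the share made of its change in Wiberg bond order from end to end of the path; the energies, electronic, in the gas phase, at B3LYP-D3(BJ)/def2-SVP, count from the minimum at the reactant end of the path. 15.3 kcal/mol is the barrier, +3.7 kcal/mol the reaction energy. The saddle point in numbers: Si3-C6 2.16 Å (bond order 0.42) and Si3-C1 2.16 Å (bond order 0.43). The 152 steps of its class, computed alike, have a median of 51% for how far the two forming and breaking bonds have come at the saddle point, and eight of ten lie between 49% and 54%; here it is 51% on the mean: this step lies inside that span. Halved at the median of their reaction energies, +1.4 kcal/mol, these steps show a median of 50% at the saddle points of the half with the lower reaction energies and of 52% in the other half: in this class the bonds have come less far at the saddle points of the steps with the lower reaction energies; this step is of the half with the higher reaction energies. Taken class by class, 87 classes computed alike: the classes' saddle points lie at a median of 27% in the third with the most downhill median reaction energies (-107.9 kcal/mol to -31.5 kcal/mol), 39% in the middle third, 51% in the third at the uphill end (-9.5 kcal/mol to +39.7 kcal/mol); this step's class, at +1.4 kcal/mol, belongs to the last third; for related steps textbooks know this direction, the more downhill the earlier the saddle point, as the Hammond postulate. On a next step of this step's class allow for 3 points to either side of the class's median: eight of ten or more of its steps lie within that; less far the lower that next step's reaction energy.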